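Let us start at the reactant end of the path, with every bond still as it is drawn. You have `[H]/[O+:7]=[C-:6]/[CH2:5][CH:2]1CC2(C)CC2N1`. Look at the side chain. C2 is a ring carbon next to the nitrogen, and it carries the methylene carbon C5. C5 is bonded to C6, and C6 is bonded to O7, which holds a hydrogen. As drawn, C6 bears a formal negative charge and O7 a formal positive one.

Now look at the product, `CC12CC1N[CH:2]([C:6]([OH:7])=[CH2:5])C2`. What is bonded to C2 there? It is C6. C5 has become a terminal methylene group, O7 is a hydroxyl oxygen, and the formal charges are gone. So the ring carbon moves from one carbon of the chain to its neighbour. C2-C6 forms. C2-C5 breaks. In the drawing C6-O7 drops to a single bond, and C6-C5 rises to a double bond. The bicyclic part of the molecule keeps all its bonds.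

Which atoms take part in the shift? C2, C5 and C6, so the reacting atoms form a ring of three atoms at the transition state.

That leaves you with questions. Where on the path does the transition state lie? How far has each of the two bonds at C2 come there? How high is the barrier?

Two conventions are needed for what comes next. For bonding, the charges are IAO charges and the bond orders are of Wiberg's kind, in the IAO basis. For energies, energies are given in electronic energy at B3LYP-D3(BJ)/def2-SVP in the gas phase, unless something else is named, and a barrier is counted from the minimum at the reactant end of the path.

Now walk along the path and keep your eye on C2 and its two partners. Where do these atoms stand at the start of the stretch? 1% into the stretch of the path in which the bonds change, the electronic energy at B3LYP-D3(BJ)/def2-SVP in the gas phase stands at 4.8 kcal/mol above the minimum at the reactant end of the path; C2-C6 is 2.49 Å long (bond order 0.04), C2-C5 is 1.59 Å long (0.92).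

Next, ask for the saddle point itself. In the calculation, the transition state lies at 54% of the stretch of the path in which the bonds change. How do the two bonds at C2 compare there? The computed bond orders say that at the transition state, C2-C5 is further along than C2-C6. Does the path pause anywhere on the way? Here the path runs in one stage.

How high is the top? The path's own level yields a barrier in electronic energy above the minimum at the reactant end of the path at B3LYP-D3(BJ)/def2-SVP in the gas phase that comes to 30.4 kcal/mol. A second level on the same geometry gives a barrier in electronic energy above the minimum at the reactant end of the path at ωB97M-V/def2-TZVP//B3LYP-D3(BJ)/def2-SVP in the gas phase that comes to 35.8 kcal/mol.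

Finally, go to the product end and look once again at the distances from C2 to C6 and from C2 to C5. 99% into the stretch of the path in which the bonds change, the electronic energy at B3LYP-D3(BJ)/def2-SVP in the gas phase stands at 19.6 kcal/mol below the minimum at the reactant end of the path; C2-C6 is 1.67 Å long (bond order 0.89), C2-C5 is 2.42 Å long (0.02).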